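The bonds that have to be made and broken are named by the atom labels of this reaction: `CC(=O)OC[C:1](/[CH:4]=[CH:2]/COC[CH:8]=[CH2:6])=[CH2:9]>>CC(=O)OC[C:1]1=[CH:4][C@H:2]2COC[C@H:8]2[CH2:6][CH2:9]1`. The step drawn here, read from left to right, is an intramolecular Diels-Alder reaction. The reactant is a single open chain that carries both reacting units. Its diene is the four-carbon run C9, C1, C4, C2: C9 is a terminal methylene carbon double-bonded to C1, C1 is joined by a single bond to C4, and C4 is double-bonded to C2. Its second reacting unit is the terminal alkene C8-C6, in which C6 is a methylene end and C8 bears one hydrogen. A tether of three atoms, a methylene group, an ether oxygen and a second methylene group, links C2 to C8. The one substituent of the diene beyond this tether is an acetoxymethyl group on C1, a methylene carbon bonded through oxygen to an acetyl group. C4 and C2 each bear one hydrogen, and the double bond between them is drawn with C1 and the tether on opposite sides. Two bonds form: C2-C8 closes between the diene end that bears the tether and the tethered alkene carbon, and C9-C6 closes between the two methylene ends. In the same step C4-C1 rises to a double bond, while C2-C4, C1-C9 and C8-C6 each drop to a single bond. The product holds two new rings that share the C2-C8 bond. One is a six-membered carbocycle of C1, C4, C2, C8, C6 and C9, with its one double bond between C1 and C4; the other is a five-membered cyclic ether of C2, C8 and the three tether atoms. C1 still carries the acetoxymethyl group, C2 and C8 are now stereocentres with one hydrogen each, and C6 and C9 are ring methylene carbons. B3LYP-D3(BJ)/def2-SVP for energies, geometries and harmonic frequencies alike, an ideal gas at 298.15 K and 1 atm; in this class one molecule passes through the saddle point, and barriers count from the reactant at its lowest located minimum. Added here are the changes in zero-point energy and thermal enthalpy and the entropy term, which is minus the temperature times the change in entropy. In electronic energy 18.0 kcal/mol, in free energy 21.2 kcal/mol: this reaction's correction comes to +3.2 kcal/mol. One molecule keeps its translation and nearly all its rotation: the entropy term alone comes to +3.8 kcal/mol. Four in five of 338 counted reactions of the class show a correction from +2.8 kcal/mol to +5.1 kcal/mol, median +4.1 kcal/mol; here it lies inside that range. Adding 4.1 kcal/mol to the electronic barrier of each of these reactions gave the one in free energy to within 1.3 kcal/mol in at least four cases in five: the margin to keep. This reaction's own sum, 22.1 kcal/mol, misses the computed 21.2 kcal/mol by 0.9 kcal/mol: inside the margin.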